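A: Start at the ends of the chain in `O=[C:1]=[CH:4]/[CH:3]=[CH:6]\[CH:7]=[CH:2]\c1ccoc1>>O=[C:1]1[CH:4]=[CH:3][CH:6]=[CH:7][C@H:2]1c1ccoc1`. C1 is the ketene carbon, bonded to the oxygen and to C4. C2, at the other end, carries the furan ring and one hydrogen.

B: And what has to change between those two ends?

A: C1-C2 forms, which closes a ring of six atoms. C4-C3 and C6-C7 rise to double bonds, while C1-C4, C3-C6 and C7-C2 each drop to a single bond. The step drawn here, read from left to right, is a six-electron ring closure of a dienylketene to a cyclohexa-2,4-dienone.

B: Two things are open, then. How close have C1 and C2 come at the saddle point, and how far has each bond travelled there?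

A: The optimised structure has C1-C2 at 2.20 Å at the transition state, against C1-C2 at 1.55 Å at the product end of the path. For what comes next, the bond orders are of Wiberg's kind, in the IAO basis and the charges are IAO charges, at B3LYP-D3(BJ)/def2-SVP. The calculation finds a bond order of 0.28 for C1-C2 at the transition state, and C1-C2 has made 29% of its change in bond order.

B: What about the bonds along the chain?

A: For the future double bonds the saddle point shows a bond order of 1.32 for C4-C3 and a bond order of 1.33 for C6-C7. The other three stand at a bond order of 1.42 for C1-C4, a bond order of 1.50 for C3-C6 and a bond order of 1.46 for C7-C2.

B: Where does that place the saddle point between the two ends of the path?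

A: This is an early transition state, and the path has a single stage.

B: Does the charge shift on the two atoms that are joining?

A: Set C1 with a charge of 0.44 e at the reactant end of the path beside C1 with a charge of 0.39 e at the transition state. For the other end of the new bond, set C2 with a charge of -0.14 e at the reactant end of the path beside C2 with a charge of -0.18 e at the transition state.

B: How high is the climb, and where does the step end?

A: Barriers are counted from the minimum at the reactant end of the path; unless something else is named they are given in electronic energy, in the gas phase, at ωB97M-V/def2-TZVP//B3LYP-D3(BJ)/def2-SVP. The step needs a barrier in electronic energy above the minimum at the reactant end of the path at ωB97M-V/def2-TZVP//B3LYP-D3(BJ)/def2-SVP in the gas phase that comes to 10.0 kcal/mol. It ends with a reaction energy in electronic energy between the minima at the two ends of the path at ωB97M-V/def2-TZVP//B3LYP-D3(BJ)/def2-SVP in the gas phase that comes to -23.6 kcal/mol.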